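The forecaster could see the structures, the bonds that change, the level and the medium, and it could see no number of the calculation. The step as drawn is `N#CC[N:1]=[N+:8]=[N-:2].CC(=O)N(C)C[C:5]#[CH:7]>>CC(=O)N(C)C[c:5]1[n:1](CC#N)[n:8][n:2][cH:7]1`. The step drawn here, read from left to right, is a 1,3-dipolar cycloaddition of an azide to an alkyne. Partner A is `N#CC[N:1]=[N+:8]=[N-:2]`, which bears N1, N2 and N8, and partner B is `[CH:7]#[C:5]CN(C)C(C)=O`, which bears C5 and C7. In the azide, N1 carries the cyanomethyl group, N8 is the central nitrogen and N2 is the terminal one. In the alkyne, C5 is the internal carbon and bears the methylene that leads to the amide, while C7 is the terminal carbon with its hydrogen. Two bonds form, N1-C5 and N2-C7. The product holds a five-membered ring made of N1, N8, N2, C7 and C5.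

The forecaster judged that neither partner was strongly activated. It reasoned that the cyanomethyl group would make the azide only somewhat more electrophilic, and it reasoned that the amide-bearing methylene would perturb the alkyne only weakly. The barrier should therefore be that of an ordinary pairing of an alkyl azide with an alkyl alkyne. The forecaster expected a slight addition to it from the alkyne substituent standing next to the substituted azide nitrogen. It expected the zero-point correction to add a little as two bonds stiffen. For the geometry, the forecaster mistook the terminal azide nitrogen for the more nucleophilic end, which in an azide is the substituted nitrogen, and so thought N2-C7 should be the shorter forming bond. It expected N1-C5 to be the longer one because that bond would suffer contact with the amide-bearing methylene and the loss of azide linearity. The forecaster concluded that long forming bonds in an exothermic reaction would mean an early transition state.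

The saddle point of the calculation shows N1-C5 at 2.24 Å at the transition state. The forecast of 2.30 Å for N1-C5 came out 0.06 Å too long, which counts as a hit. The other forming bond appears with N2-C7 at 2.15 Å. The forecast of 2.15 Å for N2-C7 came out exactly right, which counts as a hit. The path ends in the ring with N1-C5 at 1.37 Å at the product end of the path and N2-C7 at 1.36 Å.

How far have the bonds come at the saddle point? By bond order is meant the Wiberg bond order in the IAO basis, by charge the IAO charge, at B3LYP-D3(BJ)/def2-SVP. The two new links carry an N1-C5 bond order of 0.25 at the transition state and an N2-C7 bond order of 0.31. N1-C5 stands at 20% of its change in bond order, and N2-C7 stands at 23% of its change in bond order. The two forming bonds have made 21% of their change in bond order on average. The blind forecast that the transition state would be early holds: the transition state is early. Inside partner A the optimised structure has an N1-N8 bond order of 1.44 at the transition state and an N8-N2 bond order of 2.12. Inside partner B stands a C5-C7 bond order of 2.54. Charge also passes between the molecules: partner A has taken up 0.05 e of charge at the transition state, and partner B has given up 0.05 e of charge at the transition state.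

Turning to energies, unless something else is named, an energy here is an electronic energy with zero-point energy at ωB97M-V/def2-TZVP on geometries from B3LYP-D3(BJ)/def2-SVP in the gas phase and a barrier is counted from the separated molecules. Bending the azide costs 18.1 kcal/mol of electronic energy to distort partner A into its transition-state shape at B3LYP-D3(BJ)/def2-SVP in the gas phase. The alkyne needs 8.2 kcal/mol of electronic energy to distort partner B into its transition-state shape at B3LYP-D3(BJ)/def2-SVP in the gas phase. Their contact brings an electronic interaction energy of -22.1 kcal/mol between the two distorted partners at the transition state at B3LYP-D3(BJ)/def2-SVP in the gas phase. Across the whole step the calculation has a reaction energy of -75.6 kcal/mol at ωB97M-V/def2-TZVP//B3LYP-D3(BJ)/def2-SVP in the gas phase, in electronic energy with zero-point energy, between the separate, relaxed molecules of the two sides. Surrounding continua enter next. Going from the gas phase to the SMD (solvation model based on density) continuum model of toluene at B3LYP-D3(BJ)/def2-SVP, in electronic energy, raises the barrier, counted from the separated molecules, by 1.7 kcal/mol. Going from the gas phase to the SMD (solvation model based on density) continuum model of acetonitrile at B3LYP-D3(BJ)/def2-SVP, in electronic energy, raises the barrier, counted from the separated molecules, by 4.5 kcal/mol. The last question is the height of the barrier itself. One set of structures, the saddle point and the minima on both sides as optimised at B3LYP-D3(BJ)/def2-SVP, gives a barrier in electronic energy with zero-point energy above the separated molecules in the gas phase of 5.6 kcal/mol at B3LYP-D3(BJ)/def2-SVP, 14.2 kcal/mol at B3LYP/6-31G(d), 9.9 kcal/mol at M06-2X/6-31G(d), 15.2 kcal/mol at ωB97X-D/def2-TZVP and 13.0 kcal/mol at ωB97M-V/def2-TZVP. The blind forecast of 20.5 kcal/mol for the barrier in electronic energy with zero-point energy above the separated molecules at ωB97M-V/def2-TZVP//B3LYP-D3(BJ)/def2-SVP in the gas phase came out 7.5 kcal/mol too high.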